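Study notes, this step. Drawn structures come before anything else: `c1(c(cc(cc1OC)C(=O)/[CH:9]=[CH:4]/c1n2c(nc1-c1ccc(OC)cc1)nccc2)OC)OC.[cH:1]1[cH:3][cH:6][cH:5]o1>>c1(-c2nc3n(c2[C@@H:4]2[C@@H:9](C(c4cc(OC)c(c(c4)OC)OC)=O)[C@H:5]4O[C@@H:1]2[CH:3]=[CH:6]4)cccn3)ccc(cc1)OC`. On the left, C4 and C9 are the two alkene carbons of the substrate. C4 carries the fused ring system with its nitrogens, and that system bears a para-methoxyphenyl group. C9 carries the ketone carbonyl, whose carbon is bonded to a ring with three methoxy groups. In the furan, C1 and C5 are the two carbons bonded to the ring oxygen, and C3 and C6 are the other two. On the right, C4 is bonded to C1, C9 is bonded to C5, and the oxygen bridges C1 and C5. So two bonds form, C4-C1 and C9-C5. C4-C9 becomes single. C3-C6 becomes double, and C1-C3 and C6-C5 each drop to a single bond.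

This is a Diels-Alder reaction.

The forecaster saw the structures, the bonds that change, the method and the questions, but no number. It reasoned that furan would be a poor diene because the step would sacrifice its aromatic stabilisation. The forecaster judged the alkene to be a weak dienophile. It expected the trimethoxyphenyl ring to dull the acceptor power of the ketone at C9. It also expected push-pull conjugation from the fused imidazole ring at C4 to stabilise the reactant and to be lost at the transition state. Each of these was expected to add to the barrier.

For the geometry, the forecaster reasoned that polarisation of the enone would make C4 the electrophilic end. It expected donation from the furan to begin there through C1. It expected negative charge to build towards C9 and the carbonyl. The forecaster thought the group on C4 would oppose this somewhat. It also expected a late transition state for such an unreactive pair. The forecaster concluded that C4-C1 should be the shorter bond at the transition state and that C9-C5 should be the longer one.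

Now the calculation.

Both geometries and energies were taken from a neural network potential, OrbMol v2. The potential was fitted to ωB97M-V with def2-TZVPD. A small network taught on like steps at the potential's target DFT level corrected geometries and energies alike.

The convention for these notes: gas-phase electronic energy is meant, counted from the two partners' complex.

The climb comes out as a 28.6 kcal/mol barrier. The blind forecast of 28.0 kcal/mol for the barrier lies 0.6 kcal/mol under the calculated value. The start is one located arrangement of the partners, in one conformer, which need not be the lowest.

The step as drawn has an energy change of -0.8 kcal/mol from the first minimum to the last.

Next, the bonds. One note for reading them: charges and Wiberg bond orders are those of GFN2-xTB. The saddle point has C4-C1 with a bond order of 0.31 at the saddle point and C9-C5 with a bond order of 0.39. The alkene bond of the substrate shows C4-C9 with a bond order of 1.38. Inside the furan ring the calculation gives C1-C3 with a bond order of 1.32, C3-C6 with a bond order of 1.55 and C6-C5 with a bond order of 1.28.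

Two lengths for scale: C4-C1 at 1.57 Å at the path's end and C9-C5 at 1.57 Å at the product end. The computed saddle point shows C4-C1 at 2.22 Å. The guess of 2.10 Å for C4-C1 is 0.12 Å shorter than the calculated value. For the other forming bond, the same structure has C9-C5 of length 2.02 Å at the saddle. The guess of 2.40 Å for C9-C5 is 0.38 Å longer than the calculated value. The forecast that C4-C1 would be the shorter forming bond did not hold, as C9-C5 is the shorter at the saddle. The carbonyl group on the alkene lies away from the diene (exo), and the other approach is not told here.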